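In `COC(=O)C[C:5]#[N+:6][S-:7].CC(=O)[C:8]#[CH:1]>>COC(=O)C[c:5]1[n:6][s:7][c:8](C(C)=O)[cH:1]1` a methyl ester group stands one methylene carbon away from C5, and an acetyl group sits directly on C8. The step drawn here, read from left to right, is a 1,3-dipolar cycloaddition of a nitrile sulfide to an alkyne.

The nitrile sulfide is `COC(=O)C[C:5]#[N+:6][S-:7]`: a run of three atoms, C5, N6 and S7, with a triple bond between C5 and N6, a formal plus charge on N6 and a formal minus charge on S7. S7 carries nothing beyond N6 and is one end of the run. C5 is the other end, and its one substituent is the methylene carbon, so the ester carbonyl carbon stands two bonds from C5. The alkyne is `CC(=O)[C:8]#[CH:1]`, a terminal alkyne that is also a methyl ketone: C1 carries a hydrogen, and C8 carries the carbonyl carbon of the acetyl group.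

Two bonds form between the molecules. C5-C1 joins the carbon end of the nitrile sulfide to the alkyne carbon with the hydrogen, and S7-C8 joins the sulfur end to the alkyne carbon with the acetyl group. C5-N6 and C1-C8, both drawn as triple bonds on the left, are ring bonds on the right. No bond breaks, and every atom of both molecules stays in the product.

What is new in `COC(=O)C[c:5]1[cH:1][c:8](C(C)=O)[s:7][n:6]1` is a five-membered isothiazole ring, with nitrogen and sulfur as neighbours and the formal charges gone. In that ring C5 bears the methylene carbon with its ester group, C1 keeps its hydrogen, and C8 bears the acetyl group.

Geometries from B3LYP-D3(BJ)/def2-SVP; on them electronic energies in the gas phase, barriers from the complex of the two partners. From the separated molecules this step's barrier at B3LYP-D3(BJ)/def2-SVP reads 0.6 kcal/mol; they first bind to a complex 11.2 kcal/mol below them, and from that complex the barriers here are counted. One caution: in a basis of this size each partner borrows the other's basis functions once the two are close, which lowers the complex and the transition state by a few kcal/mol against the separated molecules (basis-set superposition). Between B3LYP-D3(BJ)/def2-SVP and ωB97M-V/def2-TZVP this step's barrier moves by +3.1 kcal/mol: from 11.8 kcal/mol to 14.9 kcal/mol. Of its class 363 steps are computed alike: for them that move has a median of +2.1 kcal/mol, and eight of ten lie between +0.8 kcal/mol and +3.1 kcal/mol: this step lies at the upper edge of that span. A next step of this class computed alike: its barrier at B3LYP-D3(BJ)/def2-SVP plus the class's median, give or take 1.3 kcal/mol, is what to expect at ωB97M-V/def2-TZVP: it held in eight of ten or more of these steps. This step's own sum, 13.9 kcal/mol, misses its barrier at ωB97M-V/def2-TZVP by 1.0 kcal/mol: within the allowance; with nothing added the two barriers lie 3.1 kcal/mol apart; this step is itself among the 363 steps counted.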